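On seeing these structures, a forecaster's first thought would be for the formyl group and what it could do on its way around the ring. What exactly is drawn? The step is `COc1ccccc1[C:1]1=[CH:7][CH:9]=[CH:8][C@:5]1(C)[CH:3]=O>>COc1ccccc1[C:1]1=[C:5](C)[C@@H:8]([CH:3]=O)[CH:9]=[CH:7]1`. On the left, the five-membered ring holds C1, C7, C9, C8 and C5, with a methoxyphenyl group on C1. C5 carries a methyl group and the formyl carbon C3, and the ring double bonds are C1-C7 and C8-C9. On the right, C3 stands on C8, and C5 keeps its methyl group as a member of a ring double bond. C3-C8 forms and C3-C5 breaks. C5-C1 and C9-C7 rise to double bonds, while C8-C9 and C7-C1 drop to single bonds.

The step drawn here, read from left to right, is a [1,5]-sigmatropic shift of an acyl group around a cyclopentadiene ring.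

The forecaster reasoned that the carbonyl pi system could accept electron density from the diene at the transition state. The forecaster argued that a trigonal migrating carbon could bridge C5 and C8 with good overlap. The forecaster concluded that the barrier should lie below that of a migrating methyl or hydrogen on the same ring. The forecaster pictured a transition state that should be central, with C3 roughly equidistant from C5 and C8. The forecaster expected both partial bonds to be long, with C3-C5 a little shorter than C3-C8.

Three things now have to be known: how high the climb is, how long the two partial bonds are at the saddle point, and where that point lies between the two ends. A height means nothing until its terms are fixed: what follows is enthalpy at ωB97M-V/def2-TZVP on geometries from B3LYP-D3(BJ)/def2-SVP in the gas phase wherever nothing else is named, with each barrier counted from the reactant at its lowest located minimum. The calculation gives a barrier in enthalpy above the reactant at its lowest located minimum at ωB97M-V/def2-TZVP//B3LYP-D3(BJ)/def2-SVP in the gas phase that comes to 13.9 kcal/mol. The blind forecast of 20.0 kcal/mol for the barrier in enthalpy above the reactant at its lowest located minimum at ωB97M-V/def2-TZVP//B3LYP-D3(BJ)/def2-SVP in the gas phase was 6.1 kcal/mol too high.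

And the balance between the two ends? The computed step has a reaction energy in enthalpy between the separate, relaxed molecules of the two sides at ωB97M-V/def2-TZVP//B3LYP-D3(BJ)/def2-SVP in the gas phase that comes to 1.1 kcal/mol.

Is the point at the top a true saddle, and does anything lie between the two ends? The optimised structure has a single imaginary frequency of 474i cm-1. The path runs in one stage.

The distances can be checked bond by bond. How long is the forming bond at the saddle point? The optimised structures have C3-C8 at 1.53 Å at the product end of the path and C3-C8 at 1.84 Å at the transition state. The forecast of 2.20 Å for C3-C8 was 0.36 Å too long.

The breaking bond is the next thing to pin down. Along the computed path stand C3-C5 at 1.55 Å at the reactant end of the path and C3-C5 at 1.86 Å at the transition state. The forecast of 2.12 Å for C3-C5 was 0.26 Å too long. Set against each other, C3-C8 at the transition state, 1.84 Å, and C3-C5, 1.86 Å, are about the same.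

Lengths alone leave open how much bonding remains in each partial bond, so a further measure is needed. By bond order is meant the Wiberg bond order in the IAO basis, by charge the IAO charge, at B3LYP-D3(BJ)/def2-SVP.

What is happening in the ring at the saddle point? The ring carries a C5-C1 bond order of 1.26 at the transition state and a C9-C7 bond order of 1.47. Beside these stand a C8-C9 bond order of 1.29 and a C7-C1 bond order of 1.37.

And the motion across the saddle itself? Of the stretching of the two forming and breaking bonds in the imaginary mode, C3-C8 makes up 51%; of the stretching of the two forming and breaking bonds in the imaginary mode, C3-C5 makes up 49%. Do the two partial bonds move as one? Along the path C3-C5 and C3-C8 change together, with a synchronicity of 0.95 at the transition state.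

The remaining question is where the saddle point lies between the two ends. The partial bonds show a C3-C8 bond order of 0.48 at the transition state and a C3-C5 bond order of 0.44. C3-C8 has made 49% of its change in bond order, and C3-C5 has made 54% of its change in bond order. On average the two forming and breaking bonds stand at 52% of their change in bond order. At the transition state, C3-C5 and C3-C8 are about equally far along. The blind forecast that the transition state would be central holds: the transition state is central.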